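`COc1cc(N2CC[CH:7]([C:4]([N:1]3[CH2:2][C@H](Oc4ccc(Cl)cc4C(F)(F)F)CC[CH2:5]3)=[O:6])[CH2:3]C2)ccn1`

Both sides of this step keep every bond: the piperidine ring on N1 with its aryloxy group, the carbonyl C4-O6, the second piperidine joined through C7, and the methoxypyridine at its far end. Here is the molecule: `COc1cc(N2CC[CH:7]([C:4]([N:1]3[CH2:2][C@H](Oc4ccc(Cl)cc4C(F)(F)F)CC[CH2:5]3)=[O:6])[CH2:3]C2)ccn1`. The moving part is C4-N1, the link between the carbonyl carbon and the ring nitrogen. The step is a rotation about the carbon-nitrogen bond in a tertiary amide. Keep the neighbours straight: N1 carries the ring methylenes C2 and C5, and C4 carries O6 and C7. C2 sits next to the ring carbon bearing the aryloxy group, while C5 has a plain methylene beside it. A neural network potential named OrbMol v2 yielded both geometries and energies. Before any of its output, though, comes a forecast.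

The forecaster worked from the drawing, the kind of step and a note on the starting form, with no number in hand. The forecaster took C4-N1 for a bond with partial double-bond character, which the rotation had to break by swinging the nitrogen lone pair out of conjugation with the carbonyl. The forecaster began from the barrier typical of an amide with alkyl groups on nitrogen and then trimmed it: the branched C7 crowded the ring methylene on its side, twisting relieved that strain, N1 could pyramidalize readily at the top of the barrier, and the gas phase gave the polar planar form no extra stabilization. For the final form, the forecaster reasoned that C2 was the more encumbered side and did better away from C7, and that its hydrogens, made a little more acidic by the nearby ether oxygen, could make a weak contact with O6. That placed the final form a shade below the starting form, though the forecaster noted that the substituent sat a bond away and its effect was small. At the top of the barrier, with conjugation gone, C4-N1 was pictured as stretching to about a single bond between a carbonyl carbon and a pyramidal nitrogen.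

Now the calculation. OrbMol v2 approximates ωB97M-V/def2-TZVPD. Every figure below stands on that footing. Energies are gas-phase electronic energy, measured from the starting form. The computation yields a 13.6 kcal/mol barrier. The barrier belongs to a single starting conformer. For the barrier the forecast came to 15.5 kcal/mol, 1.9 kcal/mol too high.

The end lies 2.8 kcal/mol above the start. For end minus start the guess was -0.3 kcal/mol, 3.1 kcal/mol too low. The final form sits behind a return barrier of 10.8 kcal/mol.

On to the atoms around N1. C5 and C2 trade places: C5 is on the side of O6 in the starting form, C2 in the final form. The dihedral angle O6-C4-N1-C5 moves from about 0° in the starting form to 70° at the top of the barrier and to about 160° in the final form. The dihedral angle O6-C4-N1-C2 reads -59° at the top of the barrier, against about 180° in the starting form and about 5° in the final form. At the top of the barrier both groups on N1 lean toward O6, one on each face of the carbonyl plane.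

Now the axis itself. C4-N1 is 1.36 Å in the starting form, 1.44 Å at the top of the barrier and 1.36 Å in the final form. The guess for the axis at the transition state, 1.45 Å, ended up 0.01 Å too long. The angle sum at N1 is 360° in the starting form, about 340° at the top of the barrier and 357° in the final form.

The carbonyl carbon's other bonds come last. C4-O6 is 1.21 Å at the top of the barrier, against 1.22 Å in the starting form and 1.22 Å in the final form. C4-C7 runs from 1.53 Å through 1.52 Å at the top of the barrier to 1.53 Å. The group joined through C7-C4 turns as well: the torsion angle C3-C7-C4-O6 is about -100° in the starting form, -148° at the top of the barrier and about 130° in the final form.

A last note for the margin. Only one of the two paths over the top was followed.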